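`CC(C)(C)/[N:2]=[C:4](\C)[O:5][C:8](C)=O>>CC(C)(C)[N:2]([C:8](C)=O)[C:4](C)=[O:5]`

`COC/[N:2]=[C:4](\C)[O:5][C:8](C)=O>>COC[N:2]([C:4](C)=[O:5])[C:8](C)=O`

The two reactions shown share their class: either one, taken from left to right as drawn, is a Mumm rearrangement.

The single change between the two structures is the group on N2: a tert-butyl group in the tert-butyl member, a methoxymethyl group in the methoxymethyl member. On the left-hand side of each reaction stands an open-chain compound in which N2 is doubly bonded to C4; C4 also carries a methyl group and O5, and O5 is bonded to C8, the carbonyl carbon of an acetyl group. On the right-hand side stands an imide: N2 bears the varied group and two acetyl groups, one built on C4 and one on C8. In both members the right-hand side has the new bond N2-C8, and O5-C8 is lost. C4-N2 drops to a single bond and C4-O5 rises to a double bond, so O5 is the carbonyl oxygen of C4 on the right-hand side. The varied group is bonded to N2 on both sides, an atom whose bonds change: through its quaternary carbon in the tert-butyl member, through its methylene carbon in the methoxymethyl member. On the left-hand side C8 is reached from N2 by way of C4 and O5; on the right-hand side N2 is bonded directly to C4 and C8. The ether oxygen of the methoxymethyl member stands one atom beyond that methylene carbon.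

What is compared throughout is the electronic reaction energy in the gas phase; at neither level is a structure relaxed again: reactants and products stand as optimised at B3LYP-D3(BJ)/def2-SVP; a difference of 1.0 kcal/mol or less is too close to call; above that, the lower reaction energy is the more negative or less positive one; a reaction energy is, for both members, the difference between the reactant and the product, each at its lowest located minimum, left-hand side subtracted from right-hand side.

For the reaction energy at M06-2X/def2-TZVP the calculation returns -6.9 kcal/mol for the tert-butyl member and -17.4 kcal/mol for the methoxymethyl member, so that the methoxymethyl member lies 10.5 kcal/mol lower.

The tert-butyl member has a reaction energy of -7.4 kcal/mol at ωB97M-V/def2-TZVP, the methoxymethyl member one of -17.6 kcal/mol: the methoxymethyl member is lower in reaction energy by 10.2 kcal/mol.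

Subtracting the tert-butyl member's reaction energy from the methoxymethyl member's gives the energy of a formal exchange: the methoxymethyl member's reaction forwards, the tert-butyl member's backwards.

From M06-2X/def2-TZVP to ωB97M-V/def2-TZVP, -0.5 kcal/mol is the shift of the tert-butyl member's reaction energy and -0.2 kcal/mol that of the methoxymethyl member's; the difference between the two changes by 0.3 kcal/mol, from -10.5 kcal/mol to -10.2 kcal/mol.

For this class the count runs over 136 pairs, which draw on 109 reactions: a pair's difference changes by a median of 0.2 kcal/mol, against 0.3 kcal/mol for a reaction energy alone, both as sizes; in eight pairs out of ten the change is 1.0 kcal/mol or less; of 103 pairs with a lower member at M06-2X/def2-TZVP, that member is still the lower at ωB97M-V/def2-TZVP in 102, the other one in none, and the call is too close in 1; that count includes this pair.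

On a further pair from this class, take the difference at ωB97M-V/def2-TZVP to be its value at M06-2X/def2-TZVP: within 1.0 kcal/mol of that value eight times out of ten; the lower member stays the lower in 102 of 103 pairs that can be ranked; one reaction energy alone shifts by 0.3 kcal/mol in the median, more than the 0.2 kcal/mol of a difference but short of double; the counts compare one setting with the other and give no verdict on either level.

Carried over unchanged, this pair's difference would be off by 0.3 kcal/mol, within the 1.0 kcal/mol allowed; and the methoxymethyl member keeps the lower reaction energy from M06-2X/def2-TZVP to ωB97M-V/def2-TZVP.

How often such an estimate holds was counted on some computed cases of the class; for further cases it may hold less often.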